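I start with what is drawn. The diene is `Br[C:6]([CH:1]=[CH2:5])=[CH2:8]`. Bromine sits on C6, an inner carbon of the four-carbon chain. C5 and C8 are the two methylene ends. C1 carries only hydrogen.

The other molecule is `O=C1C=CC(=O)[CH:7]=[C:4]1F`. It is a six-membered ring with two carbonyl groups. Fluorine sits on C4. C7 next to it carries a hydrogen. Each of these two carbons is bonded to one carbonyl carbon. The ring has another double bond on its other side, and that one stays as drawn.

Now the bonds. C5-C4 forms. C8-C7 forms. C1-C6 rises to a double bond. C5-C1 drops to a single bond, C6-C8 drops to a single bond, and C4-C7 drops to a single bond. The product is `O=C1C=CC(=O)[C@H:7]2[CH2:8][C:6](Br)=[CH:1][CH2:5][C@@:4]12F`, two fused six-membered rings. Fluorine ends up on a ring-fusion carbon, and bromine on the new double bond. At the saddle point the reacting atoms form a ring of six atoms, and the shape is exo.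

That is one saddle point. How high is it? From where do I count? Which level do I quote? Does a solvent model move it?

I fix a convention: unless something else is named, an energy here is an electronic energy at ωB97M-V/def2-TZVP on geometries from B3LYP-D3(BJ)/def2-SVP in the gas phase, and a barrier is counted from the separated molecules. With that settled, the calculation finds an 18.0 kcal/mol barrier in electronic energy above the separated molecules at ωB97M-V/def2-TZVP//B3LYP-D3(BJ)/def2-SVP in the gas phase.

Next, the starting point. The two molecules form a complex on the way in. Counting from there, I get a 21.8 kcal/mol barrier in electronic energy above the complex of the two partners at ωB97M-V/def2-TZVP//B3LYP-D3(BJ)/def2-SVP in the gas phase. How far apart do the two zeros lie at the level of the geometry? There, counted from the complex of the two partners the barrier in electronic energy at B3LYP-D3(BJ)/def2-SVP in the gas phase is 5.9 kcal/mol higher than counted from the separated molecules. One caution: in a basis of this size each partner borrows the other's basis functions once the two are close, which lowers the complex and the transition state by a few kcal/mol against the separated molecules (basis-set superposition).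

Now the level. I keep the geometries and change only the method: with the saddle point and the minima on both sides kept as optimised at B3LYP-D3(BJ)/def2-SVP, the barrier in electronic energy above the separated molecules in the gas phase comes to 11.6 kcal/mol at B3LYP-D3(BJ)/def2-SVP, 15.1 kcal/mol at B3LYP-D3(BJ)/def2-TZVP, 9.8 kcal/mol at PBE0-D3(BJ)/def2-SVP, 19.2 kcal/mol at ωB97X-D/def2-TZVP and 18.0 kcal/mol at ωB97M-V/def2-TZVP. I take the shifts one at a time against the geometry's own level. For the change of basis, going from B3LYP-D3(BJ)/def2-SVP to B3LYP-D3(BJ)/def2-TZVP//B3LYP-D3(BJ)/def2-SVP, in electronic energy in the gas phase, raises the barrier, counted from the separated molecules, by 3.5 kcal/mol. For the change of functional in the same basis, going from B3LYP-D3(BJ)/def2-SVP to PBE0-D3(BJ)/def2-SVP//B3LYP-D3(BJ)/def2-SVP, in electronic energy in the gas phase, lowers the barrier, counted from the separated molecules, by 1.8 kcal/mol. For the third comparison, going from B3LYP-D3(BJ)/def2-SVP to ωB97X-D/def2-TZVP//B3LYP-D3(BJ)/def2-SVP, in electronic energy in the gas phase, raises the barrier, counted from the separated molecules, by 7.7 kcal/mol.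

The medium comes at the end. I begin with toluene: going from the gas phase to a conductor-like polarizable continuum model of toluene at B3LYP-D3(BJ)/def2-SVP, in electronic energy, moves the barrier, counted from the separated molecules, by 0.4 kcal/mol, which counts as about the same. With the other model of the same solvent, going from the gas phase to the SMD (solvation model based on density) continuum model of toluene at B3LYP-D3(BJ)/def2-SVP, in electronic energy, moves the barrier, counted from the separated molecules, by 0.1 kcal/mol, which counts as about the same. Then acetonitrile: going from the gas phase to a conductor-like polarizable continuum model of acetonitrile at B3LYP-D3(BJ)/def2-SVP, in electronic energy, moves the barrier, counted from the separated molecules, by 0.8 kcal/mol, which counts as about the same. And finally, going from the gas phase to the SMD (solvation model based on density) continuum model of acetonitrile at B3LYP-D3(BJ)/def2-SVP, in electronic energy, lowers the barrier, counted from the separated molecules, by 1.4 kcal/mol.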